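`C[Si](C)(C)c1ccc[c:1]([C:3](=O)[N:2]=[N+:7]=[N-:6])c1`

What happens to the atoms in this step, and what barrier belongs to it?

On the left stands a benzene ring with two groups on it: a trimethylsilyl group, and on the ring carbon C1 a carbonyl carbon, C3, which carries an oxygen and an azide chain running N2, N7, N6. The reaction as drawn is `C[Si](C)(C)c1ccc[c:1]([C:3](=O)[N:2]=[N+:7]=[N-:6])c1>>C[Si](C)(C)c1ccc[c:1]([N:2]=[C:3]=O)c1.[N:7]#[N:6]`. As drawn, from left to right, this step is a Curtius rearrangement.

Let us go through the reactant slowly. C1 has its two ring neighbours and C3 as its third partner. C3 is double-bonded to its oxygen and single-bonded to N2. N2 is double-bonded to N7, and N7 is double-bonded to N6. N7 bears the formal positive charge and N6 the formal negative one. The silicon, with its three methyl groups, stands on a ring carbon separated from C1 by one ring carbon bearing hydrogen. It is bonded to none of the reacting atoms, and its surroundings are the same on both sides of the arrow.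

Now compare the two sides. One molecule on the left gives two on the right. Two bonds break: C1-C3 and N2-N7. One new bond forms: C1-N2. The ring carbon C1 therefore exchanges its partner C3 for N2. C3-N2 rises to a double bond, and C3 stays double-bonded to its oxygen, which gives C1 an isocyanate group. N7-N6 rises to a triple bond, and these two atoms leave as a neutral nitrogen molecule.

Both barriers are electronic energies in the gas phase, counted from the reactant at its lowest located minimum, on geometries from B3LYP-D3(BJ)/def2-SVP. 40.9 kcal/mol at B3LYP-D3(BJ)/def2-SVP, 31.8 kcal/mol at ωB97M-V/def2-TZVP: this step's barrier moves by -9.1 kcal/mol between the two. In its class, 203 steps computed alike, the same change comes to -8.0 kcal/mol in the median and to between -9.1 kcal/mol and -7.2 kcal/mol in eight of ten: this step lies at the lower edge of that span. The barrier at B3LYP-D3(BJ)/def2-SVP with the class's median added came within 1.1 kcal/mol of the barrier at ωB97M-V/def2-TZVP in eight of ten or more of these steps: allow for as much on a next step of the class. Held against this step: the sum, 32.9 kcal/mol, lies 1.1 kcal/mol from the barrier at ωB97M-V/def2-TZVP, 31.8 kcal/mol: inside the allowance.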